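`C[N@@H+:6](c1ccc(Br)cc1)[BH3-:1].C[CH:5]=[O:8]`

What does exchanging a hydrogen on C5 of the carbonyl partner for a methyl group do to the barrier of the double hydrogen transfer from `[BH3-][N@@H+](C)c1ccc(Br)cc1`?

The methyl member is drawn as `C[N@@H+:6](c1ccc(Br)cc1)[BH3-:1].C[CH:5]=[O:8]>>C[N:6](c1ccc(Br)cc1)[BH2:1].C[CH2:5][OH:8]`. On one side, B1 carries H1 and N6 carries H6; B1 and N6 are bonded to each other, and N6 also bears a methyl group and a bromophenyl ring. On the other side stands `C[CH:5]=[O:8]`, or `[CH2:5]=[O:8]` in the hydrogen member, with C5 double-bonded to O8. H1-C5 and H6-O8 form, B1-H1 and H6-N6 break, and C5-O8 drops to a single bond. The varied group sits directly on C5, an atom that takes a new bond, and next to O8, which takes the other new bond. The methyl member ends in `BN(C)c1ccc(Br)cc1` and `CCO`, the hydrogen member in the same boron product and `CO`.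

From these structures the forecaster expected the delivery of H1 to C5 to decide the comparison. The forecaster reasoned that a methyl group on C5 would release electrons and make that carbon a poorer acceptor. It also expected a greater cost in reorganisation as C5 bends toward tetrahedral. Any help from a slightly more basic O8 should be small. The forecaster concluded that the hydrogen member would have the lower barrier and guessed a definite size for the gap.

Energies are given in electronic energy at ωB97M-V/def2-TZVP//B3LYP-D3(BJ)/def2-SVP in the gas phase and a barrier is counted from the separated molecules, unless something else is named. On direction, the blind forecast that the hydrogen member would have the lower barrier holds: the barrier in electronic energy above the separated molecules at ωB97M-V/def2-TZVP//B3LYP-D3(BJ)/def2-SVP in the gas phase for the hydrogen member, 2.6 kcal/mol, is lower than that for the methyl member, 5.6 kcal/mol. The blind forecast of 3.0 kcal/mol for the gap by which the hydrogen member would lie below the other, both barriers taken in electronic energy above the separated molecules at ωB97M-V/def2-TZVP//B3LYP-D3(BJ)/def2-SVP in the gas phase, came out exactly right, which counts as a hit. Across the pair in the calculation, the barrier in electronic energy above the separated molecules at ωB97M-V/def2-TZVP//B3LYP-D3(BJ)/def2-SVP in the gas phase of the methyl member lies 3.0 kcal/mol above that of the hydrogen member.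

The bond to ask about now is H1-C5, at the carbon that carries the varied group, and then H6-O8 at its neighbour. For how far each bond has come, bond orders are Wiberg bond orders in the IAO basis, at B3LYP-D3(BJ)/def2-SVP. The optimised structures have 1.35 Å for H6-O8 and 1.38 Å for H1-C5 and 1.15 Å for H6-N6 and 1.37 Å for B1-H1 at the transition state of the methyl member, against 1.40 Å for H6-O8 and 1.40 Å for H1-C5 and 1.12 Å for H6-N6 and 1.37 Å for B1-H1 at the transition state of the hydrogen member. The two members are about the same in the H1-C5 distance, the H6-N6 distance, the B1-H1 distance, the mean share of their change in bond order that the four forming and breaking bonds have made and the synchronicity, all at the transition state. For the bond to oxygen, H6-O8 at the transition state of the methyl member, 1.35 Å, is shorter than that bond at the transition state of the hydrogen member, 1.40 Å.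

Each member's own bonds come next. For the transfer of H1, B1-H1 and H1-C5 are about equally far along at the transition state of the methyl member, and at the transition state of the methyl member, H1-C5 is further along than H6-O8. For the transfer of H6, H6-O8 and H6-N6 are about equally far along at the transition state of the methyl member. The same two questions go to the other member. On H1, B1-H1 and H1-C5 are about equally far along at the transition state of the hydrogen member, and H1-C5 is further along than H6-O8 at the transition state of the hydrogen member. On H6, at the transition state of the hydrogen member, H6-O8 and H6-N6 are about equally far along. The transition state is early in both members.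

Where the step ends, the reaction energy in electronic energy between the separate, relaxed molecules of the two sides at ωB97M-V/def2-TZVP//B3LYP-D3(BJ)/def2-SVP in the gas phase for the methyl member, -22.3 kcal/mol, is higher than that for the hydrogen member, -28.2 kcal/mol. Finally, the barrier in electronic energy above the separated molecules at B3LYP-D3(BJ)/def2-SVP in the gas phase for the hydrogen member, -5.0 kcal/mol, is lower than that for the methyl member, -1.9 kcal/mol.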